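`C/[C:7](O)=[C:5](\N)[CH2:2][CH:1]=O`

Question: what does replacing the hydrogen on C7 by a methyl group do to the barrier of this formyl shift, and what does each transition state look like?

Read the structures as drawn. The methyl member is `C/[C:7](O)=[C:5](\N)[CH2:2][CH:1]=O>>C[C@@:7](O)([CH:1]=O)[C:5](N)=[CH2:2]`, the hydrogen member `N/[C:5](=[CH:7]/O)[CH2:2][CH:1]=O>>N[C:5]([C@H:7](O)[CH:1]=O)=[CH2:2]`. In both reactants C1 is the aldehyde carbon, bonded to the methylene carbon C2. C2 is bonded to C5, which bears the amino group and is double-bonded to C7. C7 bears the hydroxyl group and the group that varies. In both products C1 sits on C7. Between reactant and product C7-C1 forms and C2-C1 breaks. The reacting atoms C1, C2, C5 and C7 make a ring of four atoms at the transition state. The varied group therefore stands directly on an atom that receives a new bond.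

From the structures alone, the forecaster reasoned that the methyl group should stabilise the reactant's double bond. The forecaster thought that this benefit would be partly gone at the saddle point. The forecaster argued that C7 of the methyl member would have to become a quaternary carbon, and that placing four groups around it should cost energy at the saddle point as well. Electron donation from the methyl group into C7 might help the attack on C1, but the forecaster judged that this help would count for little. It was therefore expected that the hydrogen member would have the easier shift.

On the energies, what follows is electronic energy at B3LYP-D3/TZVP in the gas phase wherever nothing else is named, with each barrier counted from the reactant as the data set optimised it on its own. The energies are the RGD1 data set's own, at B3LYP-D3/TZVP; the set assigned each saddle point to its reaction with a trained classifier and reports no path followed from any of them at a DFT level; bond orders and charges are ours, at B3LYP-D3(BJ)/def2-SVP on the data set's geometries. For the effect of the change the calculation gives a plain result: the barrier in electronic energy at B3LYP-D3/TZVP in the gas phase (above the reactant as the data set optimised it on its own) of the methyl member and that of the hydrogen member lie 0.9 kcal/mol apart, which counts as about the same. On the two barriers: the blind forecast that the hydrogen member would have the lower barrier does not hold: the barrier in electronic energy at B3LYP-D3/TZVP in the gas phase (above the reactant as the data set optimised it on its own) for the hydrogen member, 42.1 kcal/mol, and that for the methyl member, 41.2 kcal/mol, are about the same.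

Now the two saddle points, where by bond order is meant the Wiberg bond order in the IAO basis, at B3LYP-D3(BJ)/def2-SVP on the data set's geometries. The varied group stands on C7. The bond to ask about next is C7-C1, set beside C2-C1. In the methyl member the calculation finds that C7-C1 at the transition state of the methyl member, 1.77 Å, and C2-C1, 1.78 Å, are about the same, and at the transition state of the methyl member, C7-C1 is further along than C2-C1. In the hydrogen member it finds that C7-C1 at the transition state of the hydrogen member, 1.80 Å, and C2-C1, 1.80 Å, are about the same, and C7-C1 is further along than C2-C1 at the transition state of the hydrogen member. Setting the members side by side, the two members are about the same in the C7-C1 distance, the C2-C1 distance, the mean share of their change in bond order that the two forming and breaking bonds have made and the synchronicity, all at the transition state. On position, the transition state is central in both members. On the energy of the step itself, the calculation gives that the reaction energy in electronic energy at B3LYP-D3/TZVP in the gas phase (between the molecules of the two sides, each as the data set optimised it on its own) for the methyl member, -2.0 kcal/mol, is higher than that for the hydrogen member, -4.1 kcal/mol.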